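In `Brc1ccc([C:2]#[N+:10][CH-:6][C:5]2=[C:7]([CH3:3])CCC2)cc1>>Brc1ccc(/[CH:2]=[N:10]/[CH:6]=[C:5]2/CCC[C:7]2=[CH2:3])cc1` one bond has to be broken and one made: H3-C3 breaks and H3-C2 forms. As drawn, from left to right, this step is a [1,6] shift of hydrogen from a methyl group, cis to the dipole on the far carbon of the vinyl group, to the nitrile carbon of a C-vinyl nitrile ylide, giving a 2-azatriene. C3 is the methyl carbon on C7 of the five-membered ring, and C2 is the nitrile carbon that carries the bromophenyl ring. The rest of the skeleton has to answer too: C3-C7 rises to a double bond, C5-C6 rises to a double bond, C7-C5 drops to a single bond, and C2-N10 drops from a triple to a double bond.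

A sceptic asks what has to be settled here. How high is the saddle point between these two structures? Is that height one number, or does it depend on what is being counted? And which way does each change of counting move it?

A height means nothing until its terms are fixed: unless something else is named, an energy here is an electronic energy at ωB97M-V/def2-TZVP on geometries from B3LYP-D3(BJ)/def2-SVP in the gas phase and a barrier is counted from the reactant at its lowest located minimum. Under that convention the calculation gives a 17.6 kcal/mol barrier at ωB97M-V/def2-TZVP//B3LYP-D3(BJ)/def2-SVP in the gas phase, in electronic energy, above the reactant at its lowest located minimum.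

Is the bare electronic figure the one to quote? The nuclei are still to be brought in. Zero-point energy is the vibrational energy that a molecule keeps even in its lowest vibrational state. With that term included, the step stands at a 15.5 kcal/mol barrier at ωB97M-V/def2-TZVP//B3LYP-D3(BJ)/def2-SVP in the gas phase, in electronic energy with zero-point energy, above the reactant at its lowest located minimum. Thermal terms come next, and the step shows a 14.5 kcal/mol barrier at ωB97M-V/def2-TZVP//B3LYP-D3(BJ)/def2-SVP in the gas phase, in enthalpy, above the reactant at its lowest located minimum. The question then turns to free energy, where the step has a 17.4 kcal/mol barrier at ωB97M-V/def2-TZVP//B3LYP-D3(BJ)/def2-SVP in the gas phase, in free energy (harmonic, 1 atm), above the reactant at its lowest located minimum. The low modes can be given a treatment of their own, which yields a 16.8 kcal/mol barrier at ωB97M-V/def2-TZVP//B3LYP-D3(BJ)/def2-SVP in the gas phase, in free energy (low modes after Grimme, 1 atm), above the reactant at its lowest located minimum.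

Does the standard state touch these figures? The harmonic count, taken to the other state, yields a 17.4 kcal/mol barrier at ωB97M-V/def2-TZVP//B3LYP-D3(BJ)/def2-SVP in the gas phase, in free energy (harmonic, 1 M), above the reactant at its lowest located minimum. The count with treated low modes, taken to that state, comes to a 16.8 kcal/mol barrier at ωB97M-V/def2-TZVP//B3LYP-D3(BJ)/def2-SVP in the gas phase, in free energy (low modes after Grimme, 1 M), above the reactant at its lowest located minimum.

What remains is the method, so hold the structures still and ask the same question of other levels. On the geometries optimised at B3LYP-D3(BJ)/def2-SVP, the saddle point's and those of the minima on both sides, the barrier in electronic energy above the reactant at its lowest located minimum in the gas phase comes to 14.2 kcal/mol at B3LYP-D3(BJ)/def2-SVP, 12.9 kcal/mol at PBE0-D3(BJ)/def2-SVP, 14.0 kcal/mol at PBE0-D3(BJ)/def2-TZVP, 17.0 kcal/mol at ωB97X-D/def2-TZVP and 17.6 kcal/mol at ωB97M-V/def2-TZVP. How does each one stand beside the level that made the geometries? Set against B3LYP-D3(BJ)/def2-SVP, PBE0-D3(BJ)/def2-SVP//B3LYP-D3(BJ)/def2-SVP lowers the barrier, counted from the reactant at its lowest located minimum, by 1.3 kcal/mol; both barriers are in electronic energy in the gas phase. Next, set against B3LYP-D3(BJ)/def2-SVP, PBE0-D3(BJ)/def2-TZVP//B3LYP-D3(BJ)/def2-SVP moves the barrier, counted from the reactant at its lowest located minimum, by 0.2 kcal/mol: the two values count as about the same; both barriers are in electronic energy in the gas phase. And then, set against B3LYP-D3(BJ)/def2-SVP, ωB97X-D/def2-TZVP//B3LYP-D3(BJ)/def2-SVP raises the barrier, counted from the reactant at its lowest located minimum, by 2.8 kcal/mol; both barriers are in electronic energy in the gas phase.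

Where does the step lead? The path has a -18.4 kcal/mol reaction energy at B3LYP-D3(BJ)/def2-SVP in the gas phase, in electronic energy, between the minima at the two ends of the path. It also has a -23.7 kcal/mol reaction energy at ωB97M-V/def2-TZVP//B3LYP-D3(BJ)/def2-SVP in the gas phase, in electronic energy, between the minima at the two ends of the path.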